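`C[CH:4]=[CH2:1].FC(F)(F)[C:9](=[O:7])[O:10][OH:3]`

Both reactions bring the same alkene, `[CH2:1]=[CH:4]C`, to a peroxy acid, and both end in the same three-membered ring, `C[C@@H:4]1[CH2:1][O:3]1`, beside a carboxylic acid. The list of events is identical as drawn. O3 is handed to the two alkene carbons as C1-O3 forms and C4-O3 forms. The peroxide link O3-O10 breaks. The hydrogen H3 leaves its oxygen as O3-H3 breaks, and H3-O7 forms at the carbonyl oxygen. The labelled scheme for one member is `C[CH:4]=[CH2:1].FC(F)(F)[C:9](=[O:7])[O:10][OH:3]>>C[C@@H:4]1[CH2:1][O:3]1.FC(F)(F)[C:9]([OH:7])=[O:10]`.

The single change is the group on C9: a trifluoromethyl group in `[O:7]=[C:9]([O:10][OH:3])C(F)(F)F`, a methyl group in `C[C:9](=[O:7])[O:10][OH:3]`. C9 itself neither makes nor breaks a bond as drawn. It is the neighbour of two atoms that do, O10 and O7. What does this exchange do to the barrier? How far have the bonds at O3 come in each transition state, and what charge rests on the two oxygens attached to C9?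

For the energies, barriers are counted from the separated molecules; unless something else is named they are given in electronic energy, in the gas phase, at ωB97M-V/def2-TZVP//B3LYP-D3(BJ)/def2-SVP. According to the calculation, from the trifluoromethyl member to the methyl member the barrier in electronic energy above the separated molecules at ωB97M-V/def2-TZVP//B3LYP-D3(BJ)/def2-SVP in the gas phase goes up by 6.6 kcal/mol, from 17.4 kcal/mol to 24.0 kcal/mol. As for where each step ends, the reaction energy in electronic energy between the separate, relaxed molecules of the two sides at ωB97M-V/def2-TZVP//B3LYP-D3(BJ)/def2-SVP in the gas phase for the trifluoromethyl member, -53.1 kcal/mol, is lower than that for the methyl member, -49.7 kcal/mol.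

The transition states are described by bond orders and charges: bond orders are Wiberg bond orders in the IAO basis and charges are IAO charges, at B3LYP-D3(BJ)/def2-SVP. On the position along the path, the transition state is early in both members. Several quantities can be set aside at once: the two members are about the same in the share of its change in bond order that H3-O7 has made, the share of its change in bond order that O3-O10 has made, the charge on C1, the charge on C4, the charge on O3 and the charge on H3, all at the transition state.

The bonds to the alkene are the next to ask about. For the bond to the methylene end, the share of its change in bond order that C1-O3 has made at the transition state of the trifluoromethyl member, 30%, is smaller than that at the transition state of the methyl member, 36%. For the bond to the substituted carbon, the share of its change in bond order that C4-O3 has made at the transition state of the methyl member, 33%, is larger than that at the transition state of the trifluoromethyl member, 27%. Within the trifluoromethyl member, C1-O3 and C4-O3 are about equally far along at the transition state of the trifluoromethyl member; within the methyl member, C1-O3 and C4-O3 are about equally far along at the transition state of the methyl member.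

Then the hydrogen. For the bond that releases it, the share of its change in bond order that O3-H3 has made at the transition state of the trifluoromethyl member, 5%, is smaller than that at the transition state of the methyl member, 13%. How does the transfer of H3 stand against the peroxide cleavage? In the trifluoromethyl member, at the transition state of the trifluoromethyl member, O3-H3 is less advanced than O3-O10, and O3-O10 is further along than H3-O7 at the transition state of the trifluoromethyl member. In the methyl member, O3-O10 is further along than O3-H3 at the transition state of the methyl member, and O3-O10 is further along than H3-O7 at the transition state of the methyl member.

There remain the two oxygens bonded to C9, the atoms that stand closest to the exchanged group. On the departing peroxide oxygen, the charge on O10 at the transition state of the trifluoromethyl member, -0.30 e, is more positive than that at the transition state of the methyl member, -0.35 e. On the carbonyl oxygen that receives H3, the charge on O7 at the transition state of the methyl member, -0.52 e, is more negative than that at the transition state of the trifluoromethyl member, -0.48 e. Which charge on O7 goes with which barrier in this pair? In this pair the lower barrier in electronic energy above the separated molecules at ωB97M-V/def2-TZVP//B3LYP-D3(BJ)/def2-SVP in the gas phase goes with the less negative charge on O7 at the transition state.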